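`C[N:1]([CH:9]=[O:5])[SiH:2](C)C>>C/[N:1]=[CH:9]/[O:5][SiH:2](C)C`

`C[N:1]([C:9](C(F)F)=[O:5])[SiH:2](C)C>>C/[N:1]=[C:9](\C(F)F)[O:5][SiH:2](C)C`

Read from left to right, both reactions drawn here are of one class: each is a 1,3-shift of a silyl group from nitrogen to oxygen.

The nitrogen and silicon end is the same in both reactions: N1 carries a methyl group and a dimethylsilyl group, and Si2 keeps its two methyl groups and its one hydrogen from start to finish. The third substituent on N1 is the carbonyl carbon C9, which is double-bonded to O5. Each starting molecule is an amide with silicon on its nitrogen: the hydrogen member is a formamide, and the difluoromethyl member is a difluoroacetamide. In both, the Si2-O5 bond forms and the Si2-N1 bond breaks. In the same step, N1-C9 rises to a double bond and C9-O5 drops to a single bond. The one thing changed from member to member is the group on C9: a hydrogen in the hydrogen member, a difluoromethyl group in the difluoromethyl member. That group sits directly on the carbon whose bonds to N1 and O5 change, and it stays attached there throughout. Each product is a silyl imidate: O5 carries the dimethylsilyl group, and N1, still bearing its methyl group, is double-bonded to C9.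

The numbers compared are electronic energies in the gas phase; both levels use one set of geometries, optimised at B3LYP-D3(BJ)/def2-SVP; a gap is called only where it is larger than 1.0 kcal/mol; the two barriers have the same kind of zero: the reactant at its lowest located minimum.

For the hydrogen member the barrier at B3LYP/def2-SVP is 19.7 kcal/mol, for the difluoromethyl member it is 17.4 kcal/mol; between the two lies a gap of 2.3 kcal/mol, the difluoromethyl member being the lower.

At B3LYP-D3(BJ)/def2-SVP the barrier is 20.0 kcal/mol for the hydrogen member and 18.4 kcal/mol for the difluoromethyl member, a gap of 1.6 kcal/mol with the difluoromethyl member as the lower.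

Between B3LYP/def2-SVP and B3LYP-D3(BJ)/def2-SVP the two barriers move by +0.3 kcal/mol (the hydrogen member) and +1.0 kcal/mol (the difluoromethyl member); the gap, the difluoromethyl member's barrier less the hydrogen member's, goes from -2.3 kcal/mol to -1.6 kcal/mol: a move of 0.7 kcal/mol.

For the 244 pairs counted in this class, which 171 reactions make up, barriers move by 1.0 kcal/mol in the median, gaps by 0.2 kcal/mol, each taken without its sign; in eight of ten pairs the gap moves by 0.5 kcal/mol at most; of the 166 pairs whose gap is called at B3LYP/def2-SVP, the order at B3LYP-D3(BJ)/def2-SVP is the same in 157, the reverse in none and too close to call in 9; the count takes in this pair too.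

When a further pair of the class is taken up, what the gap is at B3LYP/def2-SVP serves as the estimate at B3LYP-D3(BJ)/def2-SVP, and eight of ten stay within 0.5 kcal/mol of that; a barrier by itself moves by 1.0 kcal/mol in the median, at least twice as far as a gap (0.2 kcal/mol); these numbers leave aside how near either level comes to the truth.

Here the gap moves by 0.7 kcal/mol, which is beyond the allowance of 0.5 kcal/mol; the pair's order holds: the difluoromethyl member has the lower barrier at B3LYP/def2-SVP and at B3LYP-D3(BJ)/def2-SVP.

How often such an estimate holds was counted on some computed cases of the class; for further cases it may hold less often.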